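The groups on and next to the reacting atoms can be read off the drawing: `CC(=O)[N:2]=[S@:6](C)[CH2:1][CH:3]=[CH2:8]>>CC(=O)[N:2]([CH2:8][CH:3]=[CH2:1])[S:6]C`.

As drawn, from left to right, this step is a [2,3] rearrangement of an allyl sulfilimine to an N-allyl sulfenamide.

What sits on sulfur and nitrogen in the reactant? S6 is drawn as a stereocentre: it carries a methyl group, the allyl chain through C1, and a double bond to N2. N2 carries an acetyl group.

What does the allyl chain hold? C1 is a methylene carbon bonded to S6 and C3. C3 bears one hydrogen, and a double bond joins it to the methylene end C8.

Which bonds change? C8-N2 forms and C1-S6 breaks. C3-C1 rises to a double bond, and C8-C3 and N2-S6 each drop to a single bond.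

What does the product hold? N2 has three bonds: to the acetyl carbon, to S6 and to C8. S6 has two bonds, to N2 and to its methyl group. C1 ends the chain as a terminal methylene.

All barriers rest on electronic energies from B3LYP-D3(BJ)/def2-SVP; every structure stays as optimised in the gas phase; a solvent model changes the energy alone; barriers are heights above the reactant at its lowest located minimum.

The barrier of this step is 16.9 kcal/mol in a conductor-like polarizable continuum model of acetonitrile, 16.1 kcal/mol in the SMD (solvation model based on density) continuum model of acetonitrile, a shift of -0.8 kcal/mol with the change of model.

Among the steps counted for the class, 43 in all, the barrier shifts by a median of -0.7 kcal/mol, in eight of ten steps by -0.8 kcal/mol to -0.4 kcal/mol; this step belongs to those counted and lies at the lower edge of that span.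

For a further step that belongs to this class, take 0.7 kcal/mol off the value in the conductor-like model of acetonitrile, and the result estimates that step's barrier in the SMD model of acetonitrile; the margin on that is 0.3 kcal/mol, the span's greatest distance from the median; the margin is on the shift alone, not on how true either model is.

This step's barrier by the rule is 16.9 kcal/mol less 0.7 kcal/mol, which is 16.2 kcal/mol; in the SMD model of acetonitrile the calculation finds 16.1 kcal/mol; the two lie 0.1 kcal/mol apart, inside the margin; with nothing taken off the gap would be 0.8 kcal/mol. On the same geometries the more reliable ωB97M-V/def2-TZVP puts this step's gas-phase barrier 10.9 kcal/mol higher than B3LYP-D3(BJ)/def2-SVP does.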